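Here is the step for you today, as drawn: `O=[C:8]=[N:3][O:2][CH2:1]O>>O=[C:8]1[N:3]([CH2:1]O)[O:2]1`. A carbon-nitrogen bond forms, a carbon-oxygen bond forms, a carbon-oxygen bond breaks and a carbon-nitrogen double bond becomes a single bond: this step and the other members of its class, steps that start from one molecule, taken from a public data set and computed anew, share this pattern of bonds. Of a structure only the changing bonds, and which of them have an atom in common, decide on membership; 9 non-hydrogen atoms is the largest member's size.

Which bonds have to be made and broken? You have to make C1-N3 and O2-C8 and break C1-O2, and N3-C8 drops to a single bond. Now read the reactant, `O=[C:8]=[N:3][O:2][CH2:1]O`, along its chain. What do you find at its open end? C8 carries a terminal oxygen through a double bond and is doubly bonded to N3 as well, and it has no hydrogen on it. N3 has two neighbours, C8 and O2, and it bears no hydrogen either. O2 links N3 to C1. And at the other end of the chain? C1 is a methylene carbon that bears a hydroxyl group, the only other group in this small molecule. Where do the reacting atoms stand at the saddle point? They form a ring of four atoms. What, then, is new in the product, `O=[C:8]1[O:2][N:3]1[CH2:1]O`? It has a three-membered ring of C8, N3 and O2. In that ring C8 bears the carbonyl oxygen, N3 now bears the hydroxymethyl group, and O2 has its two ring neighbours and nothing else.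

The geometries come from B3LYP-D3(BJ)/def2-SVP; the barriers, electronic energies in the gas phase, count from the minimum at the reactant end of the path. 74.3 kcal/mol at M06-2X/def2-TZVP, 69.6 kcal/mol at ωB97M-V/def2-TZVP: this step's barrier moves by -4.7 kcal/mol between the two. The class's own record, 74 steps computed alike: a median move of -2.6 kcal/mol, eight of ten from -3.7 kcal/mol to -1.8 kcal/mol: this step lies under the lower end of that span. An estimate for a next step of the class computed alike: its barrier at M06-2X/def2-TZVP and the class's median on top, 1.1 kcal/mol either way, for the barrier at ωB97M-V/def2-TZVP; eight of ten or more of the counted steps bear that out. With nothing added this step's barriers at M06-2X/def2-TZVP and at ωB97M-V/def2-TZVP lie 4.7 kcal/mol apart; the class's median added gives a sum of 71.7 kcal/mol, 2.1 kcal/mol away: outside the allowance. The 74 steps counted include this step.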